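`C[C:4]#[N+:5][CH-:1][C:6](Oc1ccccc1)=[CH2:8]>>C[C:4]1=[N:5][CH:1]=[C:6](Oc2ccccc2)[CH2:8]1`

`CC(=O)N(C)[C:6](=[CH2:8])[CH-:1][N+:5]#[C:4]C>>CC(=O)N(C)[C:6]1=[CH:1][N:5]=[C:4](C)[CH2:8]1`

Taken from left to right as drawn, each of the two reactions is a 1,5-electrocyclisation of a C-vinyl nitrile ylide.

The group on C6 is the one change from the phenoxy member to the acetyl(methyl)amino member: a phenyl ring bonded through oxygen gives way to a nitrogen that carries a methyl and an acetyl group. On the left-hand side of each reaction stands an open chain, with a positive formal charge on N5 and a negative one on C1; C4 and N5 share a triple bond, and C6 and C8 share a double bond, with C8 as the methylene end of the chain. On the right-hand side stands an uncharged ring of five atoms: C4, N5, C1, C6 and C8. The one new bond is C4-C8, which closes the ring. C4-N5 is a double bond on this side, C6-C8 drops to a single bond, and C1-C6 rises to a double bond. No link between two atoms is gone on the right-hand side. On both sides the varied group is bonded directly to C6, an atom whose bonds change. C6 is also the neighbour of C8, one end of the new bond.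

Lower means more negative or less positive, and a lower member is named only where the two differ by more than 1.0 kcal/mol; neither the kind of energy nor the medium changes: each number is an electronic reaction energy in the gas phase; structures are not part of the comparison: reactants and products are those optimised at B3LYP-D3(BJ)/def2-SVP for both levels; both reaction energies are defined alike: the difference between the reactant and the product, each at its lowest located minimum, with the left-hand side subtracted.

At B3LYP/def2-SVP, -38.0 kcal/mol is computed as the reaction energy of the phenoxy member, -43.4 kcal/mol as that of the acetyl(methyl)amino member; the two differ by 5.4 kcal/mol, with the acetyl(methyl)amino member the lower.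

For the reaction energy at B3LYP-D3(BJ)/def2-SVP the calculation returns -38.9 kcal/mol for the phenoxy member and -44.1 kcal/mol for the acetyl(methyl)amino member; the difference comes to 5.2 kcal/mol, and the lower value belongs to the acetyl(methyl)amino member.

The difference, the acetyl(methyl)amino member's reaction energy less the phenoxy member's, is what a formal exchange would cost or give: the acetyl(methyl)amino member's reaction forwards together with the phenoxy member's backwards.

Putting B3LYP-D3(BJ)/def2-SVP in place of B3LYP/def2-SVP shifts the phenoxy member's reaction energy by -0.9 kcal/mol and the acetyl(methyl)amino member's by -0.7 kcal/mol; with its sign, the difference is -5.4 kcal/mol before and -5.2 kcal/mol after the change, 0.2 kcal/mol apart.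

In this class, where 121 pairs of 108 reactions are counted, a reaction energy shifts by 0.9 kcal/mol in the median, a difference by 0.5 kcal/mol (sizes only); eight in ten differences change by 0.9 kcal/mol at most; ranking is possible at B3LYP/def2-SVP for 87 pairs: at B3LYP-D3(BJ)/def2-SVP the ranking comes out the same in 78, opposite in none, too close to call in 9; this pair is one of the pairs counted for the class.

If a pair is a new one of this class, the difference at B3LYP-D3(BJ)/def2-SVP can be put equal to the one at B3LYP/def2-SVP, a rule that is off by 0.9 kcal/mol or less eight times out of ten; the lower member stays the lower in 78 of 87 pairs that can be ranked; one reaction energy alone shifts by 0.9 kcal/mol in the median, more than the 0.5 kcal/mol of a difference but short of double; agreement between the two settings is counted; the accuracy of either level is a separate matter.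

The rule, applied to this pair, misses by 0.2 kcal/mol, within the 0.9 kcal/mol allowed; the ranking is the same both times: the acetyl(methyl)amino member lies lower at B3LYP/def2-SVP and at B3LYP-D3(BJ)/def2-SVP.

How often such an estimate holds was counted on some computed cases of the class; for further cases it may hold less often.

The reaction energies are better taken from ωB97M-V/def2-TZVP, which on the same geometries gives -47.1 kcal/mol for the phenoxy member and -52.1 kcal/mol for the acetyl(methyl)amino member.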